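Which bonds change in `FC(F)(F)[C:2]#[N+:6][S-:9].C1C[C:1](=[O:5])C1>>FC(F)(F)[C:2]1=[N:6][S:9][O:5][C:1]12CCC2`, and what barrier does the step carry? The step drawn here, read from left to right, is a 1,3-dipolar cycloaddition of a nitrile sulfide to a carbonyl group. This way round is one of two ways in which these two partners could add; calculation alone does not settle which way such partners take in an experiment.

C2-C1 and S9-O5 have to be made, and one bond each has to be given up from C2-N6 and C1-O5. C2-N6 drops to a double bond, and C1-O5 drops to a single bond. The nitrile sulfide `FC(F)(F)[C:2]#[N+:6][S-:9]` has C2, N6 and S9 in a row. C2 bears the trifluoromethyl group and a triple bond to N6, N6 carries a formal positive charge, and S9, at the end of the row, carries a formal negative charge. The carbonyl partner `C1C[C:1](=[O:5])C1` is cyclobutanone, a four-membered ring of carbon atoms with no further substituent. C1 is its carbonyl carbon, double-bonded to O5 and flanked by two methylene groups. The product `FC(F)(F)[C:2]1=[N:6][S:9][O:5][C:1]12CCC2` holds a new five-membered ring, and this ring shares one carbon with the four-membered ring of the ketone. That spiro carbon is C1, which now bears O5 by a single bond, C2 and the two methylene groups. C2 bears the trifluoromethyl group, C1 and a double bond to N6, and S9 now bridges N6 and O5, with N6 and S9 free of formal charge.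

B3LYP-D3(BJ)/def2-SVP for energies, geometries and harmonic frequencies alike, ideal gases at 298.15 K and 1 atm each; in this class two molecules meet at the saddle point, and barriers count from the separated molecules. To reach a free energy of activation the electronic barrier is corrected for zero-point energy, for thermal enthalpy and, through minus the temperature times its change, for entropy. This step's barrier: 12.1 kcal/mol in electronic energy, 27.7 kcal/mol in free energy; the correction is +15.6 kcal/mol. Two molecules become one unit at the saddle point, so free motion turns into vibration: the entropy term alone comes to +15.0 kcal/mol. The class is counted over 52 steps: their median correction is +13.8 kcal/mol, and four in five of them fall between +12.3 kcal/mol and +15.1 kcal/mol; the step told here lies over that range. An estimate for a further step of the class: its electronic barrier and 13.8 kcal/mol on top, give or take 1.5 kcal/mol; at least four counted steps in five bear that out. Tried on this step: 12.1 kcal/mol and 13.8 kcal/mol add up to 25.9 kcal/mol; the calculation gives 27.7 kcal/mol: 1.8 kcal/mol off, outside the margin.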